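What happens, bond by bond, in the step `N#C[C:5]#[N+:8][O-:6].c1coc([CH:2]=[S:9])n1>>N#C[C:5]1=[N:8][O:6][C@H:2](c2ncco2)[S:9]1`, and how high is its barrier?

C5 carries a cyano group and is joined by a triple bond to N8, and N8 bears O6, with a positive formal charge on N8 and a negative one on O6. C2 carries one hydrogen and an oxazole ring, attached through the ring carbon that stands between the ring oxygen and the ring nitrogen, and C2 is joined by a double bond to S9. The step drawn here, read from left to right, is a 1,3-dipolar cycloaddition of a nitrile oxide to a thiocarbonyl group. Partner A is `N#C[C:5]#[N+:8][O-:6]`, which bears C5, O6 and N8, and partner B is `[S:9]=[CH:2]c1ncco1`, which bears C2 and S9.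

C5 and O6 are the two ends of the chain through N8, and C2 and S9 are the two ends of the double bond, so each end finds a new neighbour. Two bonds form: C5-S9 and O6-C2. The product is a ring of five atoms, with its cyano group and oxazole ring still in place. In that ring, S9-C2 drops to a single bond, C5-N8 is drawn as a double bond, and the formal charges are gone. Two questions stay open. Do the two new bonds grow in step, and which partner gives electrons?

Bond orders are Wiberg bond orders in the IAO basis and charges are IAO charges, at B3LYP-D3(BJ)/def2-SVP. The saddle point has lengths of 2.36 Å for C5-S9 and 2.55 Å for O6-C2 at the transition state. How far has each new bond come? C5-S9 has covered 30% of the way to its product bond order, and O6-C2 has covered 15% of the way to its product bond order. In sequence, along the path C5-S9 changes before O6-C2, and the path runs in one stage. The two forming bonds show a synchronicity of 0.67 at the transition state. The bonds inside the partners stand at C5-N8 with a bond order of 1.99 at the transition state, S9-C2 with a bond order of 1.60 and N8-O6 with a bond order of 1.48.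

Where does this point lie between the two ends? On average the two forming bonds stand at 23% of their change in bond order, and the transition state is early.

Now the direction of electron flow. Partner B has given up 0.07 e of charge at the transition state, and partner A has taken up 0.07 e of charge at the transition state. Among the frontier orbitals, the gap from the HOMO of partner B to the LUMO of partner A at B3LYP-D3(BJ)/def2-SVP, 3.9 eV, is smaller than the gap from the HOMO of partner A to the LUMO of partner B at B3LYP-D3(BJ)/def2-SVP, 5.4 eV.

How high is the climb, and where does it end? The setting, unless another is named: electronic energy, ωB97M-V/def2-TZVP//B3LYP-D3(BJ)/def2-SVP, the gas phase, with a barrier measured from the separated molecules. The calculation gives a 6.4 kcal/mol barrier above the separated molecules, in electronic energy at ωB97M-V/def2-TZVP//B3LYP-D3(BJ)/def2-SVP in the gas phase. The step ends, in the same calculation, with a reaction energy that comes to -44.3 kcal/mol between the separate, relaxed molecules of the two sides, in electronic energy at ωB97M-V/def2-TZVP//B3LYP-D3(BJ)/def2-SVP in the gas phase.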